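What happens when the cyclohexyl nitrile oxide meets the terminal alkene of the substrate, and how large is the barrier?

Start with the groups on the reacting atoms, reading them off the reaction as drawn: `O1[C@@H](OC[C@@H]2[C@@H]1[C@H](OC)[C@@H](OC)[C@@H](O2)C[CH:9]=[CH2:7])c1ccccc1.C1CC([C:2]#[N+:6][O-:1])CCC1>>O1C[C@H]2O[C@H]([C@H](OC)[C@H]([C@@H]2O[C@@H]1c1ccccc1)OC)C[C@H:9]1[O:1][N:6]=[C:2](C2CCCCC2)[CH2:7]1`. C7 is a terminal methylene carbon, double-bonded to C9. C9 carries one hydrogen and a methylene group that links it to a ring carbon. That ring is six-membered, holds one oxygen and bears two methoxy groups. A second six-membered ring, with a phenyl group on it, is fused to the first. In the other molecule, C2 bears the cyclohexyl group and is triple-bonded to N6, and N6 carries O1, which has the negative formal charge.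

Two bonds form, C7-C2 and C9-O1, while C7-C9 becomes a single bond and C2-N6 drops to a double bond. The product's new ring is five-membered.

As drawn, the step is a cycloaddition of a nitrile oxide to a terminal alkene.

What would one expect from the structures? The forecaster had the drawings, the changing bonds, the method and what was asked, and no number. The forecaster reasoned that the alkene had only an alkyl group and little electronic activation. It reasoned that alkyl donation on both partners and attractive dispersion in so large a pair should keep the barrier below those of small model pairs. The forecaster expected C7-C2 to be the shorter of the two forming bonds at the transition state. It reasoned that C7 was accessible and that the bonding at C2 would carry the main orbital overlap. It concluded that the substituted C9 would stay farther from O1.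

Now for the calculation.

OrbMol v2 (a neural network potential) supplied both energies and geometries. The potential approximates ωB97M-V/def2-TZVPD. Geometries and energies both carry a correction from a small network trained on related steps at the potential's target DFT level.

Gas-phase electronic energy is meant, counted from the separate molecules.

GFN2-xTB gave charges and Wiberg bond orders.

The saddle point shows C7-C2 at 2.21 Å and C9-O1 at 2.26 Å in the transition structure. On the carbon-carbon bond, the forecast of 2.24 Å for C7-C2 turned out 0.03 Å too long. The guess of 2.40 Å for C9-O1 turned out 0.14 Å too long.

How far have the bonds changed at this saddle point? The two new bonds stand at a bond order of 0.26 for C7-C2 and a bond order of 0.19 for C9-O1. Next to them stand a bond order of 1.69 for C7-C9, a bond order of 2.11 for C2-N6 and a bond order of 1.36 for N6-O1.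

Which way does charge move between the two molecules? The substrate has given up electron density at the saddle point, and the cyclohexyl nitrile oxide has taken up electron density at the saddle point.

How high is the climb, then? The calculation puts the step at an activation barrier of 14.3 kcal/mol. The blind guess of 11.0 kcal/mol for the barrier came out 3.3 kcal/mol too low. The path started from one initial conformer.

And where does the step finish? The two sides of the drawn reaction are separated by an energy of reaction of -47.8 kcal/mol between the isolated, relaxed molecules of the two sides.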